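`[Rh+2:4]<-1<-2<-3<-4([O:6]C(=[O:5])C)(<-[cH]5[cH]4[cH]3[cH]1[cH-]25)<-[n:2]1c(c(/c(oc1-c1[cH:1]cccc1)=N/[H])C#N)SC`

Some things stay put on both sides. Rh4 keeps its cyclopentadienyl ring and its hold on N2 and O6. The ring around N2 keeps its nitrile, its methylthio group and its imine. Here is the step: `[Rh+2:4]<-1<-2<-3<-4([O:6]C(=[O:5])C)(<-[cH]5[cH]4[cH]3[cH]1[cH-]25)<-[n:2]1c(c(/c(oc1-c1[cH:1]cccc1)=N/[H])C#N)SC>>[Rh+2:4]<-1<-2<-3<-4<-5(<-[O:6]=C([OH:5])C)(<-[cH]6[cH-]1[cH]2[cH]4[cH]36)[c:1]1c(cccc1)-c1o/c(=N\[H])c(c([n:2]15)SC)C#N`. What happens here is a carbon-hydrogen cleavage at rhodium in which a bound carboxylate takes the hydrogen. I want shape and energy for each point. Both geometries and energies come from OrbMol v2, a neural network potential. Now I read the drawing atom by atom. The ligands of Rh4 at the start include cyclopentadienyl and acetate. N2 and O6 hold the metal as well, and O5 is the free oxygen of that acetate. C1 is an aryl carbon, next to the aryl carbon joined to the ring around N2. By the drawing, Rh4-C1 and H1-O5 form, and C1-H1 breaks. A new ring forms through Rh4, C1 and N2, and the acetate leaves as an acid held by O6.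

How near is C1 before anything happens? At the start C1 touches Rh4, though the drawing shows no bond. Rh4-C1 is 2.56 Å at the outset, 2.23 Å at the top and 2.03 Å at the finish. How far has the hydrogen travelled at the top? C1-H1 goes from 1.08 Å at the outset to 1.26 Å at the top. H1-O5 goes from 1.42 Å at the top to 0.98 Å at the finish. Does it pass in a line between C1 and O5? The angle C1-H1-O5 is 163° at the top. Does O6 stay on Rh4 throughout? Rh4-O6 measures 2.05 Å at the top, against 2.01 Å at the outset and 2.14 Å at the finish. What angles does C1 make at the metal? The angle O6-Rh4-C1 measures 101° at the top. At the top the angle N2-Rh4-C1 is 77°, at the finish 79°.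

What does the climb cost? OrbMol v2 was fitted to ωB97M-V/def2-TZVPD; a small network trained at this level on similar steps corrected its electronic energies. Electronic energies hold no zero-point energy, and a hydrogen moves in this step. Gas-phase electronic energy is meant, counted from the first minimum. I read a barrier that comes to 4.4 kcal/mol. The barrier rests on a single initial conformer. The end lies 19.5 kcal/mol below the start. I also note 23.9 kcal/mol for the reverse step. Opening the carboxylate chelate comes before this step and is not in the barrier. The system is a singly charged cation, computed without a counterion. The earlier and later steps of the cycle were left out.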